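`C=[CH:2][N:1](C)O[CH:5]=[CH2:4]`

The nitrogen N1 carries three groups: a methyl group, a vinyl group attached through C2, and the oxygen. That oxygen carries a second vinyl group, attached through C5, whose far end is the methylene carbon C4. The reaction as drawn is `C=[CH:2][N:1](C)O[CH:5]=[CH2:4]>>C=[CH:2][CH2:4][C@H:5]1O[N:1]1C`. The bond between nitrogen and oxygen stands on both sides. On the right, the product holds a three-membered ring of carbon, oxygen and nitrogen. Two bonds form and one breaks: C2-C4 forms, N1-C5 forms and N1-C2 breaks. C5-C4 drops to a single bond.

What would one expect from these structures? The forecaster pictured C4 as the nucleophilic end of its double bond. It reasoned that C4 should bond to C2 and begin to expel nitrogen from C2. Positive charge would gather at C5 beside the oxygen. The nitrogen lone pair would swing onto C5 only once C2-C4 had advanced, and N1-C2 would let go at that stage. The forecaster concluded that C2-C4 should change ahead of N1-C2. It expected a single saddle covering two stages. The forecaster argued that the new ring with its two heteroatoms should make the step costly and the transition state late.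

What follows is electronic energy at B3LYP-D3(BJ)/def2-SVP in the gas phase wherever nothing else is named, with each barrier counted from the minimum at the reactant end of the path. The charges are IAO charges and the bond orders are of Wiberg's kind, in the IAO basis.

The atoms to watch are C2, C4 and N1: at 1% of the stretch of the path in which the bonds change the electronic energy at B3LYP-D3(BJ)/def2-SVP in the gas phase is 38.5 kcal/mol above the minimum at the reactant end of the path, with C2-C4 at 2.54 Å (bond order 0.02), N1-C5 at 1.90 Å (0.10), N1-C2 at 1.40 Å (1.07).

How many stages does the path have? The blind forecast that the path would run in two stages does not hold: the path runs in one stage.

Which changes first, C2-C4 or N1-C2? The forecast that C2-C4 would change before N1-C2 along the path holds: along the path C2-C4 changes before N1-C2. The same question can be put for the two bonds at nitrogen. Along the path N1-C5 changes before N1-C2. Each of the three bonds can also be placed on the stretch. N1-C5 is half changed at 28% of the stretch of the path in which the bonds change; C2-C4 is half changed at 46% of that stretch; N1-C2 is half changed at 64% of that stretch. The forecast that the nitrogen lone pair would swing onto C5 only once C2-C4 had advanced does not hold: N1-C5 is half changed first.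

Where does the transition state lie? The transition state comes at 46% of that stretch. The blind forecast that the transition state would be late does not hold: the three forming and breaking bonds have made 54% of their change in bond order at the transition state, on average: by that measure (under 40% early, over 60% late) it is central; where it lies on the way, in per cent of the stretch, is another measure.

And at the transition state itself, how do the three bonds stand against one another? At the transition state, N1-C5 is further along than C2-C4, and at the transition state, C2-C4 is further along than N1-C2.

How high is the transition state? The calculation gives an 80.9 kcal/mol barrier in electronic energy above the minimum at the reactant end of the path at ωB97M-V/def2-TZVP//B3LYP-D3(BJ)/def2-SVP in the gas phase. Next comes an 82.9 kcal/mol barrier in electronic energy above the minimum at the reactant end of the path at B3LYP-D3(BJ)/def2-SVP in the gas phase. The blind forecast of 45.0 kcal/mol for the barrier in electronic energy above the minimum at the reactant end of the path at B3LYP-D3(BJ)/def2-SVP in the gas phase came out 37.9 kcal/mol too low.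

Now look at N1-C2 once more, beside the two new bonds: at 76% of the stretch of the path in which the bonds change the electronic energy at B3LYP-D3(BJ)/def2-SVP in the gas phase is 64.6 kcal/mol above the minimum at the reactant end of the path, with C2-C4 at 1.68 Å (bond order 0.92), N1-C5 at 1.42 Å (0.94), N1-C2 at 1.79 Å (0.39).

The point at 76% of that stretch is not the path's end: its energy stands 62.8 kcal/mol above the minimum at the product end of the path. Overall the step has a reaction energy of 1.8 kcal/mol in electronic energy between the minima at the two ends of the path at B3LYP-D3(BJ)/def2-SVP in the gas phase. For steps of this kind the more reliable ωB97M-V/def2-TZVP puts the reaction energy about 4 kcal/mol lower than B3LYP-D3(BJ)/def2-SVP does, which would make it about -2 kcal/mol for this step. In electronic energy the path therefore ends below its start, not above.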